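The drawn reactant `COC(=O)C[C:1]1=[C:8](C#N)[C:6](=[O:9])[C:5](=[O:3])[O:2]1` carries a five-membered ring. C1 bears a methylene that leads to a methyl ester and is double-bonded to C8, which bears the cyano group. C6 and C5 are adjacent carbonyl carbons, and O2 links C5 back to C1. The reaction as drawn is `COC(=O)C[C:1]1=[C:8](C#N)[C:6](=[O:9])[C:5](=[O:3])[O:2]1>>COC(=O)C[C:1]([C:8](C#N)=[C:6]=[O:9])=[O:2].[C-:5]#[O+:3]`. Two bonds break at C5, O2-C5 and C5-C6, and C5 leaves with O3 as carbon monoxide. In the remaining fragment C8-C1 drops to a single bond, while O2-C1 and C6-C8 each rise to a double bond. The step drawn here, read from left to right, is a loss of carbon monoxide from a furan-2,3-dione to an alpha-oxoketene.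

The forecaster reasoned that the cyano group on C8 would stabilise the developing ketene. The forecaster judged the ester-bearing methylene to do little either way. Relief of the repulsion between the two adjacent ring carbonyls should also lower the barrier. The forecaster expected a cost from breaking two sigma bonds at once. The forecaster judged the barrier from this balance. For the far side of the step, the forecaster reasoned that the carbon monoxide triple bond and the new ketene and ketone pi bonds would nearly repay the two sigma bonds lost. It expected the reaction to stay uphill in electronic energy.

How high is the saddle point? Here the level is ωB97M-V/def2-TZVP//B3LYP-D3(BJ)/def2-SVP in the gas phase, energies are told in electronic energy and a barrier is measured from the reactant at its lowest located minimum, save where something else is named. The calculation places it at a 24.9 kcal/mol barrier at ωB97M-V/def2-TZVP//B3LYP-D3(BJ)/def2-SVP in the gas phase, in electronic energy, above the reactant at its lowest located minimum. The blind forecast of 30.0 kcal/mol for the barrier in electronic energy above the reactant at its lowest located minimum at ωB97M-V/def2-TZVP//B3LYP-D3(BJ)/def2-SVP in the gas phase was 5.1 kcal/mol too high.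

The count can start from a second point. That zero yields a 24.3 kcal/mol barrier at ωB97M-V/def2-TZVP//B3LYP-D3(BJ)/def2-SVP in the gas phase, in electronic energy, above the minimum at the reactant end of the path.

The choice of level is the next question. One set of structures, the saddle point and the minima on both sides as optimised at B3LYP-D3(BJ)/def2-SVP, gives a barrier in electronic energy above the reactant at its lowest located minimum in the gas phase of 26.6 kcal/mol at B3LYP-D3(BJ)/def2-SVP, 33.6 kcal/mol at PBE0-D3(BJ)/def2-SVP, 26.9 kcal/mol at ωB97X-D/6-311+G(d,p), 31.3 kcal/mol at ωB97X-D/def2-SVP and 24.9 kcal/mol at ωB97M-V/def2-TZVP. Measured against the level of the geometries, in electronic energy in the gas phase, the change from B3LYP-D3(BJ)/def2-SVP to PBE0-D3(BJ)/def2-SVP//B3LYP-D3(BJ)/def2-SVP raises the barrier, counted from the reactant at its lowest located minimum, by 7.0 kcal/mol. In a further comparison, in electronic energy in the gas phase, the change from B3LYP-D3(BJ)/def2-SVP to ωB97X-D/def2-SVP//B3LYP-D3(BJ)/def2-SVP raises the barrier, counted from the reactant at its lowest located minimum, by 4.7 kcal/mol. Finally, in electronic energy in the gas phase, the change from B3LYP-D3(BJ)/def2-SVP to ωB97X-D/6-311+G(d,p)//B3LYP-D3(BJ)/def2-SVP moves the barrier, counted from the reactant at its lowest located minimum, by 0.3 kcal/mol: the two values count as about the same.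

The step leads to the ketene and carbon monoxide. The path ends with a 10.0 kcal/mol reaction energy at ωB97M-V/def2-TZVP//B3LYP-D3(BJ)/def2-SVP in the gas phase, in electronic energy, between the minima at the two ends of the path. The level of the geometries gives a 17.2 kcal/mol reaction energy at B3LYP-D3(BJ)/def2-SVP in the gas phase, in electronic energy, between the minima at the two ends of the path. The calculation also yields a 13.5 kcal/mol reaction energy at ωB97M-V/def2-TZVP//B3LYP-D3(BJ)/def2-SVP in the gas phase, in electronic energy, between the separate, relaxed molecules of the two sides. The blind forecast of 8.0 kcal/mol for the reaction energy in electronic energy between the separate, relaxed molecules of the two sides at ωB97M-V/def2-TZVP//B3LYP-D3(BJ)/def2-SVP in the gas phase was 5.5 kcal/mol too low.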